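What is the barrier of this step, when one saddle point can be quoted as several different numbers?

Let us start from the drawing and take it slowly: `C1CC1[N+:1](=[CH2:9])[O-:4].C1COC([C:7]#[CH:5])O1>>C1COC([C:7]2=[CH:5][O:4][N:1](C3CC3)[CH2:9]2)O1`. In the left partner, N1 carries a cyclopropyl group and is bonded to both O4 and the methylene end C9. In the right partner, C7 of the triple bond carries the dioxolane ring, while C5 carries only hydrogen. Two bonds form, C9-C7 and O4-C5, while C9-N1 drops to a single bond and C5-C7 drops to a double bond. So the methylene end of the left partner joins the ring-bearing carbon, and the oxygen joins the terminal carbon.

The step drawn here, read from left to right, is a 1,3-dipolar cycloaddition of a nitrone to an alkyne.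

Before any calculation, the forecaster reasoned that the acetal would withdraw electrons only weakly. It judged that the alkyne would be essentially unactivated. The forecaster thought of the left partner as a fairly stable dipole. It expected the join at the substituted end to raise the barrier somewhat. The open oxygen end was thought to offset part of that. The forecaster also expected a strongly negative reaction energy, since two pi bonds would be traded for two sigma bonds.

To put a height on the saddle point, we first fix a convention: unless something else is named, an energy here is an electronic energy at ωB97M-V/def2-TZVP on geometries from B3LYP-D3(BJ)/def2-SVP in the gas phase and a barrier is counted from the complex of the two partners. On that footing the calculation gives a barrier that comes to 17.2 kcal/mol in electronic energy above the complex of the two partners at ωB97M-V/def2-TZVP//B3LYP-D3(BJ)/def2-SVP in the gas phase. The blind forecast of 19.0 kcal/mol for the barrier in electronic energy above the complex of the two partners at ωB97M-V/def2-TZVP//B3LYP-D3(BJ)/def2-SVP in the gas phase turned out 1.8 kcal/mol too high, which counts as a hit.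

Now keep the same saddle point and change the kind of energy, one step at a time. Next comes the zero-point term, with a barrier that comes to 17.5 kcal/mol in electronic energy with zero-point energy above the complex of the two partners at ωB97M-V/def2-TZVP//B3LYP-D3(BJ)/def2-SVP in the gas phase. Enthalpy brings a barrier that comes to 16.6 kcal/mol in enthalpy above the complex of the two partners at ωB97M-V/def2-TZVP//B3LYP-D3(BJ)/def2-SVP in the gas phase. The harmonic free energy offers a barrier that comes to 19.3 kcal/mol in free energy (harmonic, 1 atm) above the complex of the two partners at ωB97M-V/def2-TZVP//B3LYP-D3(BJ)/def2-SVP in the gas phase. Low modes after Grimme give a barrier that comes to 18.8 kcal/mol in free energy (low modes after Grimme, 1 atm) above the complex of the two partners at ωB97M-V/def2-TZVP//B3LYP-D3(BJ)/def2-SVP in the gas phase.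

One choice remains for a free energy. The standard state of a free energy for dissolved species is the reference concentration at which every species is counted, given as a molarity and not as a gas pressure. With that molar reference, the harmonic treatment gives a barrier that comes to 19.3 kcal/mol in free energy (harmonic, 1 M) above the complex of the two partners at ωB97M-V/def2-TZVP//B3LYP-D3(BJ)/def2-SVP in the gas phase. The Grimme treatment gives a barrier that comes to 18.8 kcal/mol in free energy (low modes after Grimme, 1 M) above the complex of the two partners at ωB97M-V/def2-TZVP//B3LYP-D3(BJ)/def2-SVP in the gas phase.

Next, hold the geometries still and change the method: the barrier in electronic energy above the complex of the two partners in the gas phase, always with the saddle point and the minima on both sides as optimised at B3LYP-D3(BJ)/def2-SVP, comes to 13.6 kcal/mol at B3LYP-D3(BJ)/def2-SVP, 13.5 kcal/mol at B3LYP-D3(BJ)/6-31G(d), 18.5 kcal/mol at ωB97X-D/6-311+G(d,p), 19.0 kcal/mol at ωB97X-D/def2-TZVP and 17.2 kcal/mol at ωB97M-V/def2-TZVP. Each entry can also be set against the geometry's own method, beginning with a second basis set for the same functional: in electronic energy in the gas phase, the change from B3LYP-D3(BJ)/def2-SVP to B3LYP-D3(BJ)/6-31G(d)//B3LYP-D3(BJ)/def2-SVP moves the barrier, counted from the complex of the two partners, by 0.1 kcal/mol: the two values count as about the same. Turning to the other functional, in electronic energy in the gas phase, the change from B3LYP-D3(BJ)/def2-SVP to ωB97X-D/6-311+G(d,p)//B3LYP-D3(BJ)/def2-SVP raises the barrier, counted from the complex of the two partners, by 4.9 kcal/mol. For that functional's other basis set, in electronic energy in the gas phase, the change from B3LYP-D3(BJ)/def2-SVP to ωB97X-D/def2-TZVP//B3LYP-D3(BJ)/def2-SVP raises the barrier, counted from the complex of the two partners, by 5.4 kcal/mol.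

Continuum solvent comes last: at B3LYP-D3(BJ)/def2-SVP, in electronic energy, a conductor-like polarizable continuum model of acetonitrile in place of the gas phase moves the barrier, counted from the complex of the two partners, by 0.9 kcal/mol: the two values count as about the same. The second model of that solvent gives a companion figure: at B3LYP-D3(BJ)/def2-SVP, in electronic energy, the SMD (solvation model based on density) continuum model of acetonitrile in place of the gas phase moves the barrier, counted from the complex of the two partners, by 0.4 kcal/mol: the two values count as about the same. The other solvent enters the same way: at B3LYP-D3(BJ)/def2-SVP, in electronic energy, a conductor-like polarizable continuum model of toluene in place of the gas phase moves the barrier, counted from the complex of the two partners, by 0.5 kcal/mol: the two values count as about the same. Its second model closes the series: at B3LYP-D3(BJ)/def2-SVP, in electronic energy, the SMD (solvation model based on density) continuum model of toluene in place of the gas phase moves the barrier, counted from the complex of the two partners, by 0.2 kcal/mol: the two values count as about the same.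

And where does the step lead? The geometry's method finds a -44.9 kcal/mol reaction energy in electronic energy between the minima at the two ends of the path at B3LYP-D3(BJ)/def2-SVP in the gas phase. The reference method finds a -46.3 kcal/mol reaction energy in electronic energy between the minima at the two ends of the path at ωB97M-V/def2-TZVP//B3LYP-D3(BJ)/def2-SVP in the gas phase. The blind forecast of -42.0 kcal/mol for the reaction energy in electronic energy between the minima at the two ends of the path at ωB97M-V/def2-TZVP//B3LYP-D3(BJ)/def2-SVP in the gas phase turned out 4.3 kcal/mol too high.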